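Let us start with what the forecaster had on its board: the structures, the bonds that change, the level, the medium and the question asked. It had no number of the calculation, neither an energy nor a distance. So we put the same drawing up for ourselves and read it slowly, before any computed value enters the discussion.

The step is `O=[C:2]1[C@H:1]2[CH:7]=[CH:8][C@@:3](C(F)(F)F)([O:6]1)[C:4](C(F)(F)F)=[CH:10]2>>O=[C:2]=[O:6].FC(F)(F)[c:3]1[cH:8][cH:7][cH:1][cH:10][c:4]1C(F)(F)F`.

The step drawn here, read from left to right, is a retro-Diels-Alder loss of carbon dioxide from the bicyclic adduct of a 2-pyrone and an alkyne.

Let us read the left side together. The carbon ring of the reactant has six members, and a bridge of two atoms spans it. C2 carries the doubly bonded oxygen and is joined to C1, while O6 links C2 to C3. C1 and C3 are therefore the two bridgeheads. C3 and C4 each bear a trifluoromethyl group. C7 and C8 share a double bond, and so do C4 and C10. On the right side the bridge has left as carbon dioxide, and the six carbons stand in a benzene ring with the two trifluoromethyl groups on neighbouring atoms. Two bonds break as drawn, C1-C2 and C3-O6.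

Now the forecaster's reasoning, from those drawings alone. The forecaster reasoned that a fragmentation this strongly downhill should have a transition state that resembles the reactant. It expected an early transition state. The forecaster judged that stretching C3-O6 would build allylic character at C3. It reasoned that the neighbouring carbonyl would help to accept negative charge on the departing oxygen. The forecaster reasoned that C1-C2 would be the stronger and less polarizable bond. So the carbon-oxygen bond should be the longer of the two at the transition state, with the carbon-carbon bond somewhat shorter. For the climb, the forecaster thought that extrusion from a bridged frame like this should be easy. It reasoned that the two trifluoromethyl groups would destabilize the reactant somewhat and would spare the transition state. It guessed a barrier on those grounds.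

Two questions now sit on the board: how long the breaking bonds are at the saddle point, and how high that point lies. We turn to the computed structure. The optimised saddle point carries a single imaginary frequency of 602i cm-1. Of the stretching of the two breaking bonds in the imaginary mode, C1-C2 makes up 54%. Along the path the bonds change in one stage.

Take the carbon-carbon bond. In the computed structures we write down C1-C2 at 1.55 Å at the reactant end of the path and C1-C2 at 1.78 Å at the transition state. The forecast of 2.05 Å for C1-C2 was 0.27 Å too long.

Next comes the carbon-oxygen bond, with C3-O6 at 1.46 Å at the reactant end of the path and C3-O6 at 1.90 Å at the transition state. The forecast of 2.15 Å for C3-O6 was 0.25 Å too long.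

Now the climb itself, and the terms on which we count it. What follows is electronic energy at ωB97M-V/def2-TZVP on geometries from B3LYP-D3(BJ)/def2-SVP in the gas phase wherever nothing else is named, with each barrier counted from the reactant at its lowest located minimum. We can surround the molecule with a continuum for a moment: going from the gas phase to the SMD (solvation model based on density) continuum model of acetonitrile at B3LYP-D3(BJ)/def2-SVP, in electronic energy, moves the barrier, counted from the reactant at its lowest located minimum, by 0.3 kcal/mol, which counts as about the same. For the second medium we try, going from the gas phase to the SMD (solvation model based on density) continuum model of toluene at B3LYP-D3(BJ)/def2-SVP, in electronic energy, moves the barrier, counted from the reactant at its lowest located minimum, by 0.2 kcal/mol, which counts as about the same. Then we set the functionals side by side: the barrier in electronic energy above the reactant at its lowest located minimum in the gas phase, always with the saddle point and the minima on both sides as optimised at B3LYP-D3(BJ)/def2-SVP, comes to 15.8 kcal/mol at B3LYP-D3(BJ)/def2-SVP, 21.1 kcal/mol at M06-2X/def2-TZVP, 21.1 kcal/mol at ωB97X-D/def2-SVP, 19.6 kcal/mol at ωB97X-D/def2-TZVP and 20.9 kcal/mol at ωB97M-V/def2-TZVP. The blind forecast of 24.0 kcal/mol for the barrier in electronic energy above the reactant at its lowest located minimum at ωB97M-V/def2-TZVP//B3LYP-D3(BJ)/def2-SVP in the gas phase was 3.1 kcal/mol too high.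

The whole step, from the reactant to the two separate molecules, comes with a -45.7 kcal/mol reaction energy in electronic energy between the separate, relaxed molecules of the two sides at ωB97M-V/def2-TZVP//B3LYP-D3(BJ)/def2-SVP in the gas phase.

What does the bonding look like at the top of the climb? The bond orders are of Wiberg's kind, in the IAO basis and the charges are IAO charges, at B3LYP-D3(BJ)/def2-SVP. The bond order of C3-O6 at the transition state, 0.46, is smaller than that of C1-C2, 0.62. Around C1 the ring has C1-C7 with a bond order of 1.11 at the transition state and C1-C10 with a bond order of 1.12. Around C3 we find C8-C3 with a bond order of 1.15 and C3-C4 with a bond order of 1.13. The two ring bonds drawn double come with C7-C8 with a bond order of 1.71 and C10-C4 with a bond order of 1.66. The departing bridge has O6-C2 with a bond order of 1.40.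

How far along their way are the breaking bonds? C1-C2 has covered 32% of the way to its product bond order, and C3-O6 has covered 49% of the way to its product bond order. The two breaking bonds have made 40% of their change in bond order on average, with a synchronicity of 0.79 at the transition state. The blind forecast that the transition state would be early does not hold: this is a central transition state.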